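`C[C-:3](C)[N+:6]#[C:1]C1CC1.CN(C)[C:7]#[N:5]`

How high is the barrier of this step at the level of its geometry, and how far does that number differ from level to level? In the first molecule, C3 carries the formal negative charge and two methyl groups, and it is bonded to N6, which carries the formal positive charge. N6 is triply bonded to C1, and C1 bears a cyclopropyl group. In the second molecule, C7 bears a dimethylamino group and is triply bonded to the terminal atom N5. The step as drawn is `C[C-:3](C)[N+:6]#[C:1]C1CC1.CN(C)[C:7]#[N:5]>>CN(C)[C:7]1=[N:5][C:3](C)(C)[N:6]=[C:1]1C1CC1`. The bonds C1-C7 and C3-N5 form, and C7-N5 and C1-N6 are drawn triple on the left and double on the right. The product holds a five-membered ring. The step drawn here, read from left to right, is a 1,3-dipolar cycloaddition of a nitrile ylide to a cyano group.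

The saddle point and the minima on both sides were optimised at B3LYP-D3(BJ)/def2-SVP, and every other level here is a single point on those structures. Energies are given in electronic energy at B3LYP-D3(BJ)/def2-SVP in the gas phase and a barrier is counted from the separated molecules, unless something else is named. How high is the barrier on this starting ground? The calculation finds a barrier of 4.1 kcal/mol in electronic energy above the separated molecules at B3LYP-D3(BJ)/def2-SVP in the gas phase. The step as a whole comes with a reaction energy of -67.8 kcal/mol in electronic energy between the separate, relaxed molecules of the two sides at B3LYP-D3(BJ)/def2-SVP in the gas phase.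

What does B3LYP/6-31G(d) give for the same structures? On those geometries it yields a barrier of 11.0 kcal/mol in electronic energy above the separated molecules at B3LYP/6-31G(d)//B3LYP-D3(BJ)/def2-SVP in the gas phase. Beside it stands a reaction energy of -60.5 kcal/mol in electronic energy between the separate, relaxed molecules of the two sides at B3LYP/6-31G(d)//B3LYP-D3(BJ)/def2-SVP in the gas phase. In electronic energy in the gas phase, the change from B3LYP-D3(BJ)/def2-SVP to B3LYP/6-31G(d)//B3LYP-D3(BJ)/def2-SVP raises the barrier, counted from the separated molecules, by 6.9 kcal/mol.

What of B3LYP-D3(BJ)/def2-TZVP, with its other basis set? Here the computed value is a barrier of 6.1 kcal/mol in electronic energy above the separated molecules at B3LYP-D3(BJ)/def2-TZVP//B3LYP-D3(BJ)/def2-SVP in the gas phase. For the two sides, the same geometries give a reaction energy of -61.3 kcal/mol in electronic energy between the separate, relaxed molecules of the two sides at B3LYP-D3(BJ)/def2-TZVP//B3LYP-D3(BJ)/def2-SVP in the gas phase. In electronic energy in the gas phase, the change from B3LYP-D3(BJ)/def2-SVP to B3LYP-D3(BJ)/def2-TZVP//B3LYP-D3(BJ)/def2-SVP raises the barrier, counted from the separated molecules, by 2.0 kcal/mol.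

What of PBE0-D3(BJ)/def2-SVP, on the basis set of the geometry's own level? It gives a barrier of 3.5 kcal/mol in electronic energy above the separated molecules at PBE0-D3(BJ)/def2-SVP//B3LYP-D3(BJ)/def2-SVP in the gas phase. The two sides stand apart by a reaction energy of -77.4 kcal/mol in electronic energy between the separate, relaxed molecules of the two sides at PBE0-D3(BJ)/def2-SVP//B3LYP-D3(BJ)/def2-SVP in the gas phase. In electronic energy in the gas phase, the change from B3LYP-D3(BJ)/def2-SVP to PBE0-D3(BJ)/def2-SVP//B3LYP-D3(BJ)/def2-SVP moves the barrier, counted from the separated molecules, by 0.6 kcal/mol: the two values count as about the same.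

What does M06-2X/def2-TZVP give on those geometries? It comes to a barrier of 6.6 kcal/mol in electronic energy above the separated molecules at M06-2X/def2-TZVP//B3LYP-D3(BJ)/def2-SVP in the gas phase. For the overall step it has a reaction energy of -67.3 kcal/mol in electronic energy between the separate, relaxed molecules of the two sides at M06-2X/def2-TZVP//B3LYP-D3(BJ)/def2-SVP in the gas phase. In electronic energy in the gas phase, the change from B3LYP-D3(BJ)/def2-SVP to M06-2X/def2-TZVP//B3LYP-D3(BJ)/def2-SVP raises the barrier, counted from the separated molecules, by 2.5 kcal/mol.

And ωB97M-V/def2-TZVP? On the same geometries it yields a barrier of 4.6 kcal/mol in electronic energy above the separated molecules at ωB97M-V/def2-TZVP//B3LYP-D3(BJ)/def2-SVP in the gas phase. The step then carries a reaction energy of -72.2 kcal/mol in electronic energy between the separate, relaxed molecules of the two sides at ωB97M-V/def2-TZVP//B3LYP-D3(BJ)/def2-SVP in the gas phase. In electronic energy in the gas phase, the change from B3LYP-D3(BJ)/def2-SVP to ωB97M-V/def2-TZVP//B3LYP-D3(BJ)/def2-SVP moves the barrier, counted from the separated molecules, by 0.5 kcal/mol: the two values count as about the same.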